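`C[C:6]#[N+:3][S-:1].COC(=O)[C:5]#[C:7]C(F)(F)F`

Start with the bonds at stake, C6-C7, S1-C5, C6-N3 and C7-C5, and read them off the reaction as drawn: `C[C:6]#[N+:3][S-:1].COC(=O)[C:5]#[C:7]C(F)(F)F>>COC(=O)[c:5]1[s:1][n:3][c:6](C)[c:7]1C(F)(F)F`. As drawn, from left to right, this step is a 1,3-dipolar cycloaddition of a nitrile sulfide to an alkyne.

What is the left-hand molecule? In `C[C:6]#[N+:3][S-:1]` you have a methyl group on C6, a triple bond from C6 to N3, and a single bond from N3 to S1. N3 carries a formal positive charge and S1 a formal negative charge, and the molecule as a whole is neutral.

And its partner? `COC(=O)[C:5]#[C:7]C(F)(F)F` is an alkyne with a different group on each end: C5 bears the methyl ester group, joined through the carbonyl carbon, and C7 bears the trifluoromethyl group. Neither alkyne carbon bears a hydrogen.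

Which atoms meet? The reacting ends of the three-atom unit are S1 and C6, and those of the alkyne are C5 and C7. Follow the labels and you pair S1 with C5 and C6 with C7. Two bonds form, S1-C5 and C6-C7. No bond breaks, and every atom of both reactants stays in the product.

What becomes of the two triple bonds? C6-N3 and C7-C5 are triple as drawn on the left, and on the right each is a bond of the new ring.

That ring is the new feature of `COC(=O)[c:5]1[s:1][n:3][c:6](C)[c:7]1C(F)(F)F`: a five-membered ring of S1, N3, C6, C7 and C5, with no formal charges left. In it, C5 bears S1 and the ester group, C7 bears the trifluoromethyl group, and C6 bears the methyl group.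

Counted from the complex of the two partners: electronic energies, gas phase, geometries from B3LYP-D3(BJ)/def2-SVP throughout. Counted from the separated molecules this step's barrier at B3LYP-D3(BJ)/def2-SVP is negative, -0.8 kcal/mol: the two first bind to a complex 9.6 kcal/mol below them, and the saddle point still lies below where they started; so the barriers here count from that complex. One caution: in a basis of this size each partner borrows the other's basis functions once the two are close, which lowers the complex and the transition state by a few kcal/mol against the separated molecules (basis-set superposition). The barrier of this step: 8.8 kcal/mol at B3LYP-D3(BJ)/def2-SVP; 11.1 kcal/mol at ωB97M-V/def2-TZVP; the move, +2.3 kcal/mol. The class's own record, 363 steps computed alike: a median move of +2.1 kcal/mol, eight of ten from +0.8 kcal/mol to +3.1 kcal/mol: this step lies inside that span. What to allow for on a next step of this class computed alike: 1.3 kcal/mol around the barrier at B3LYP-D3(BJ)/def2-SVP with the class's median added, as in eight of ten or more of these steps. On this step itself 8.8 kcal/mol with the median added gives 10.9 kcal/mol, 0.2 kcal/mol from the 11.1 kcal/mol at ωB97M-V/def2-TZVP: within that allowance; taken as it is, the barrier at B3LYP-D3(BJ)/def2-SVP misses that at ωB97M-V/def2-TZVP by 2.3 kcal/mol; this step is itself among the 363 steps counted.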